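`FC(F)[CH2:8][OH:1].CC(C)(C)/[CH:9]=[N:7]/C>>FC(F)[CH:8]=[O:1].CC(C)(C)[CH2:9][NH:7]C`

`FC(F)[CH2:8][OH:1].C/[N:7]=[CH:9]/c1cccc(C#N)c1>>FC(F)[CH:8]=[O:1].C[NH:7][CH2:9]c1cccc(C#N)c1`

Each of the two reactions drawn here, read from left to right, is an uncatalysed transfer of two hydrogens from an alcohol to an imine.

Same in both: the alcohol and the core of each imine. The alcohol is an ethanol with two fluorines on its terminal carbon, so C8 carries a difluoromethyl group, O1, H8 and one further hydrogen, and O1 carries H1. Each imine has a double bond between C9 and N7, a methyl group on N7 and one hydrogen on C9.

The bond changes are also shared. Two bonds form, H8-C9 and H1-N7, and two break, H8-C8 and O1-H1. C8-O1 rises to a double bond, and C9-N7 drops to a single bond.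

The one thing changed is the group on C9, and C9 is itself a reacting atom: it gains a bond. In the tert-butyl member, that group is a tert-butyl, with its central carbon bonded directly to C9. In the 3-cyanophenyl member, it is a benzene ring joined to C9 through one ring carbon. The cyano group stands at the meta position of that ring, away from the reacting atoms.

Products: the alcohol ends as difluoroacetaldehyde, identical in both reactions. The imine ends as a secondary amine, where N7 bears its methyl group, the former H1 and C9. C9 is now a methylene carbon holding the former H8 and its original hydrogen. The tert-butyl member's amine has a neopentyl group on N7, the 3-cyanophenyl member's a cyanobenzyl group.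

Two barriers that lie 1.0 kcal/mol or less apart count as too close to call; the energies at both levels rest on the geometries optimised at B3LYP-D3(BJ)/def2-SVP; the zero of both barriers is the separated molecules; all barriers here are electronic energies in the gas phase.

The tert-butyl member's barrier stands at 16.4 kcal/mol and the 3-cyanophenyl member's at 19.2 kcal/mol at B3LYP-D3(BJ)/def2-SVP; between the two lies a gap of 2.8 kcal/mol, the tert-butyl member being the lower.

At ωB97M-V/def2-TZVP, the tert-butyl member has a barrier of 27.8 kcal/mol and the 3-cyanophenyl member one of 30.4 kcal/mol; between the two lies a gap of 2.6 kcal/mol, the tert-butyl member being the lower.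

The barriers move by +11.4 kcal/mol for the tert-butyl member and by +11.2 kcal/mol for the 3-cyanophenyl member between B3LYP-D3(BJ)/def2-SVP and ωB97M-V/def2-TZVP; the 3-cyanophenyl member's barrier less the tert-butyl member's makes a gap of +2.8 kcal/mol before the change and of +2.6 kcal/mol after, a move of 0.2 kcal/mol.

Taking the counted pairs of the class together, 192 pairs of 189 reactions, barriers move by 11.0 kcal/mol in the median, gaps by 0.3 kcal/mol, each taken without its sign; in eight of ten pairs the gap moves by 0.7 kcal/mol at most; taken over the 103 pairs whose gap is called at B3LYP-D3(BJ)/def2-SVP: the same order at ωB97M-V/def2-TZVP in 89, the other order in none, too close to call in 14; this pair is among those counted.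

If a further pair of this class is in question, the gap at B3LYP-D3(BJ)/def2-SVP stands for the gap at ωB97M-V/def2-TZVP, give or take 0.7 kcal/mol in eight cases of ten; a single barrier is another matter: its median move, 11.0 kcal/mol, is at least twice the gap's, 0.3 kcal/mol; none of these numbers says how accurate either level is.

This pair's own move of the gap, 0.2 kcal/mol, lies within the 0.7 kcal/mol that covers eight cases of ten; the order of the two holds, with the tert-butyl member the lower at B3LYP-D3(BJ)/def2-SVP as at ωB97M-V/def2-TZVP.

How often such an estimate holds was counted on some computed cases of the class; for further cases it may hold less often.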